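A: `[CH:5](/[C:1](=[O:7])[NH:6][c:3]1[cH:4]cc2OCCOc2c1)=C(/CCC)c1ccc(C(C)(C)C)cc1` is compound P. Begin at the end of the propyl chain and walk inward: that chain ends on an alkene carbon, which also holds a benzene ring with a tertiary butyl group opposite the attachment. Across the alkene stands C5, bonded to the carbonyl carbon C1, which carries O7. C1 bonds to N6, and N6 holds H6 and C3, a member of a benzene ring fused to a dioxane ring.

B: `[c:11]1(ccn([C@@H]2CC[C@H](CO)O2)c(n1)=O)[NH:10][C:9]([C:8]1=CN(C)C=CC1)=[O:12]` is compound Q. Begin at the methyl on the ring nitrogen of a dihydropyridine and walk round that ring to C8. C8 bonds to the carbonyl carbon C9, which carries O12, and C9 bonds to N10, which holds H10 and C11. C11 belongs to a pyrimidinone ring, whose opposite nitrogen carries a tetrahydrofuran ring with a hydroxymethyl arm.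

A: Each shows a turn about the carbon-nitrogen bond of an N-aryl amide.

B: At that bond the pair share a carbonyl carbon, an amide nitrogen with its hydrogen, and an aromatic carbon on that nitrogen. They part at the neighbours. C5 is an open-chain alkene carbon, while C8 is an alkene carbon inside a ring. C3 has only carbons beside it in its ring, while C11 has a ring nitrogen beside it.

A: The neural network potential OrbMol v2 provided energies and structures.

B: Begin with compound P. Which atom faces the carbonyl oxygen? At the outset C3 of compound P stands on the side of O7, and at the finish H6 does.

A: What does the axis do? C1-N6 of compound P goes from 1.37 Å at the outset to 1.46 Å at the top and to 1.37 Å at the finish.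

B: Where do the atoms stand at the top? At the top C3 and H6 of compound P straddle the carbonyl plane and lean toward O7. The dihedral angle O7-C1-N6-H6 of compound P moves from about 175° through 69° at the top to about 5°. The torsion O7-C1-N6-C3 of compound P reads -58° at the top, against about 5° at the outset and about -170° at the finish.

A: Does the nitrogen keep its shape? At the outset the total of the bond angles around N6 of compound P is 360°, at the top about 335°, at the finish 360°.

B: What about the bonds around the carbonyl? C1-C5 of compound P goes from 1.48 Å at the outset to 1.47 Å at the top and to 1.48 Å at the finish. At the outset C1-O7 of compound P is 1.22 Å, at the top 1.21 Å, at the finish 1.22 Å.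

A: Does anything else move? N6-C3 of compound P turns as well on the way. The twist about N6-C3 (zero when flat) of compound P reads about 40° at the top, against about 20° at the outset and about 45° at the finish.

B: Energies are gas-phase electronic energy, counted from the starting minimum.

A: The calculation gives a 15.1 kcal/mol barrier for compound P.

B: Each barrier comes from one starting conformer only.

A: And the pair of minima? The end minus the start of compound P is 0.8 kcal/mol, too little to call one the lower.

B: OrbMol v2 aims to copy ωB97M-V in def2-TZVPD.

A: Now the other drawing. Which atom faces its carbonyl oxygen? At the outset C11 of compound Q stands on the side of O12, and at the finish H10 does.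

B: And its axis? C9-N10 of compound Q reads 1.45 Å at the top, against 1.39 Å at the outset and 1.41 Å at the finish.

A: Does a neighbouring bond join in? C8-C9 of compound Q turns as well on the way.

B: The top here yields a 7.8 kcal/mol barrier for compound Q.

A: One transition state was found per molecule, and others may exist.

B: How do its minima compare? The second minimum of compound Q sits 4.2 kcal/mol above the first.

A: Compound P has the higher barrier, 7.3 kcal/mol above that of compound Q.

B: Now look back at the pair of drawings.

A: The molecules differ in more than the groups beside the axis.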